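Which groups sit on the reacting atoms? The drawing answers that: `[N-:1]=[N+:5]=[O:7].COB(OC)/[CH:9]=[CH:3]/C>>COB(OC)[C@@H:9]1[O:7][N:5]=[N:1][C@H:3]1C`. C9 bears a boron atom with two methoxy groups, C3 bears a methyl group, and a double bond joins C9 to C3. In the other molecule N5 stands between N1 and O7. O7-C9 forms and N1-C3 forms, and the product holds a ring of five atoms: C9, O7, N5, N1 and C3.

The step drawn here, read from left to right, is a 1,3-dipolar cycloaddition of nitrous oxide to an alkene.

What must be paid to get there? The forecaster reasoned that nitrous oxide was an unusually stable molecule and a sluggish partner. Much bending of it and pyramidalization of the two alkene carbons should have to be paid for before the new bonds gave anything back. The forecaster thought the boron group and the methyl group would roughly cancel electronically. Losing the conjugation between boron and the double bond should cost a little on top. For the product, the forecaster expected two new sigma bonds and a nitrogen-nitrogen double bond to pay out, mistakenly counting that double bond as a gain when it is already there in the drawn nitrous oxide. It reasoned that the stable starting molecule and a weak ring with an oxygen-nitrogen single bond would give some of this back.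

How high, then, is the saddle point, and counted how? Here the level is ωB97M-V/def2-TZVP//B3LYP-D3(BJ)/def2-SVP in the gas phase, energies are told in electronic energy and a barrier is measured from the separated molecules, save where something else is named. The calculation places it at a barrier that comes to 27.5 kcal/mol in electronic energy above the separated molecules at ωB97M-V/def2-TZVP//B3LYP-D3(BJ)/def2-SVP in the gas phase. The blind forecast of 30.0 kcal/mol for the barrier in electronic energy above the separated molecules at ωB97M-V/def2-TZVP//B3LYP-D3(BJ)/def2-SVP in the gas phase turned out 2.5 kcal/mol too high.

Is that the only figure a careful reader needs? Zero-point energy is the vibrational energy that a molecule keeps even at absolute zero. With that term in place, the saddle point stands at a barrier that comes to 28.5 kcal/mol in electronic energy with zero-point energy above the separated molecules at ωB97M-V/def2-TZVP//B3LYP-D3(BJ)/def2-SVP in the gas phase. Next comes a barrier that comes to 27.7 kcal/mol in enthalpy above the separated molecules at ωB97M-V/def2-TZVP//B3LYP-D3(BJ)/def2-SVP in the gas phase. The step to free energy brings a barrier that comes to 39.9 kcal/mol in free energy (harmonic, 1 atm) above the separated molecules at ωB97M-V/def2-TZVP//B3LYP-D3(BJ)/def2-SVP in the gas phase. Does the treatment of the low modes matter? It brings a barrier that comes to 40.1 kcal/mol in free energy (low modes after Grimme, 1 atm) above the separated molecules at ωB97M-V/def2-TZVP//B3LYP-D3(BJ)/def2-SVP in the gas phase. And the standard state? Here the figures are a barrier that comes to 38.0 kcal/mol in free energy (harmonic, 1 M) above the separated molecules at ωB97M-V/def2-TZVP//B3LYP-D3(BJ)/def2-SVP in the gas phase and a barrier that comes to 38.2 kcal/mol in free energy (low modes after Grimme, 1 M) above the separated molecules at ωB97M-V/def2-TZVP//B3LYP-D3(BJ)/def2-SVP in the gas phase.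

Where does the count start? Moved to a second starting point, the count shows a barrier that comes to 31.7 kcal/mol in electronic energy above the complex of the two partners at ωB97M-V/def2-TZVP//B3LYP-D3(BJ)/def2-SVP in the gas phase. The same zero gives a barrier that comes to 34.6 kcal/mol in free energy (harmonic, 1 atm) above the complex of the two partners at ωB97M-V/def2-TZVP//B3LYP-D3(BJ)/def2-SVP in the gas phase. Counted from the complex of the two partners the barrier in electronic energy at B3LYP-D3(BJ)/def2-SVP in the gas phase is 5.8 kcal/mol higher than counted from the separated molecules. Keep basis-set superposition in mind: with a double-zeta basis, partners that sit close use each other's basis functions, so the complex and the saddle point both come out a few kcal/mol too low relative to the separated molecules.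

Where does the step lead? The path closes on a reaction energy that comes to -5.4 kcal/mol in electronic energy between the minima at the two ends of the path at ωB97M-V/def2-TZVP//B3LYP-D3(BJ)/def2-SVP in the gas phase. The same path shows a reaction energy that comes to 0.1 kcal/mol in electronic energy between the minima at the two ends of the path at B3LYP-D3(BJ)/def2-SVP in the gas phase. The two sides show a reaction energy that comes to -9.7 kcal/mol in electronic energy between the separate, relaxed molecules of the two sides at ωB97M-V/def2-TZVP//B3LYP-D3(BJ)/def2-SVP in the gas phase. The blind forecast of -18.0 kcal/mol for the reaction energy in electronic energy between the separate, relaxed molecules of the two sides at ωB97M-V/def2-TZVP//B3LYP-D3(BJ)/def2-SVP in the gas phase turned out 8.3 kcal/mol too low.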